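A: The forecaster could see the structures, the bonds that change, the level and the medium, and it could see no number from the calculation. The reaction as drawn is `N1(Cc2c(C[C@H]1C(N1CCC[C@H]1[C@](OCC(F)(F)F)([NH2+:7]CCC)[O-:6])=O)cccc2)C(N1CCCC1)=O.[c:3]1(=[O:8])[nH:1]cccc1>>FC(F)(CO[C@@]([OH:6])([C@@H]1CCCN1C([C@H]1N(Cc2ccccc2C1)C(=O)N1CCCC1)=O)[NH:7]CCC)F.[OH:8][c:3]1cccc[n:1]1`.

B: Read me the left side before anything else.

A: The substrate carries a propyl group on N7, which bears H7 and a positive formal charge. N7 sits on a tetrahedral carbon that also holds O6 with a negative formal charge, a trifluoroethoxy group and a carbon of a five-membered ring. The pyridone carries H1 on N1, and O8 is doubly bonded to C3 as drawn.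

B: And the right side?

A: O6 carries the former H1 and O8 carries the former H7, so O6-H1 and H7-O8 form while N7-H7 and N1-H1 break. The adduct on the right bears no formal charge.

B: What class of step is that?

A: The drawing shows a proton relay by way of 2-pyridone that turns a zwitterionic tetrahedral adduct into the neutral one.

B: What did the forecaster make of its height?

A: It reasoned that separated charges on neighbouring atoms should be very costly in the gas phase. It thought that O6 should remain a far stronger base than the pyridone nitrogen site. The forecaster concluded that neutralising the charges should release a great deal of energy. The forecaster expected the barrier to be essentially the cost of drawing the partners together and moving the protons a short distance.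

B: And the geometry around H1?

A: The forecaster expected O6 to pull H1 first since that transfer should be the most favourable. An early transition state would leave H1 nearer to N1. The forecaster reasoned that tightly drawn partners should keep H1 not far from the midpoint. The forecaster pictured H1 closer to N1 than to O6.

B: What does the calculation stand on?

A: The neural network potential OrbMol v2 gave coordinates and energies. The scale is gas-phase electronic energy, from the path's first minimum; in that minimum the molecules form a single complex.

B: How high is the step, then?

A: The computation gives a 5.6 kcal/mol barrier; the blind forecast of 2.0 kcal/mol for the barrier turned out 3.6 kcal/mol too low. One conformer and arrangement of the partners was followed, and a lower one is not ruled out.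

B: Take H7 next. What are its distances?

A: On the nitrogen side stand N7-H7 measuring 1.03 Å at the path's reactant end and N7-H7 measuring 1.09 Å in the transition state. On the oxygen side stand H7-O8 measuring 1.53 Å at the transition state and H7-O8 measuring 1.00 Å at the path's end.

B: Do bond orders say anything on that proton?

A: GFN2-xTB gave the bond orders, of Wiberg's kind. The computed values for H7 are an N7-H7 bond order of 0.71 at the saddle and an H7-O8 bond order of 0.17. For O8 and its ring carbon C3 the calculation gives an O8-C3 bond order of 1.40.

B: Now H1. What does the nitrogen side show?

A: Here the calculation gives an N1-H1 length of 1.05 Å at the path's reactant end. Next comes N1-H1 measuring 1.40 Å in the transition structure; the forecast of 1.20 Å for N1-H1 lay 0.20 Å too short. The matching bond order is an N1-H1 bond order of 0.31.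

B: And the oxygen side of H1?

A: Computed for the bond to O6 are an O6-H1 bond order of 0.55 and O6-H1 measuring 0.99 Å in the path's last minimum. Then comes O6-H1 measuring 1.12 Å at the saddle point; the forecast of 1.32 Å for O6-H1 came out 0.20 Å too long. The potential was fitted to ωB97M-V with def2-TZVPD. To match DFT on similar steps, the energy of the saddle point was lowered by three tenths of a kcal/mol. Zero-point energy is left out of the electronic energies, while a hydrogen moves in this step.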